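Notes to self on the methanol plus enol amide step, `[OH:2][CH3:7].NC(=O)[C:1](O)=[CH2:9]>>[O:2]=[CH2:7].NC(=O)[CH:1](O)[CH3:9]`. Start with what sits where. In `[OH:2][CH3:7]` the hydroxyl hydrogen H2 hangs on O2, and H7 is one of the hydrogens on the carbon C7 next door. In `NC(=O)[C:1](O)=[CH2:9]` the double bond runs from C1 to the terminal methylene carbon C9. C1 carries a hydroxyl group and the amide group; C9 carries only hydrogens. The products are `C=O` and `CC(O)C(N)=O`.

Bookkeeping of bonds, read off the drawings. H2-C9 forms and H7-C1 forms. O2-H2 breaks and C7-H7 breaks. C7-O2 rises to a double bond, and C1-C9 drops to a single bond. Both hydrogens leave one molecule and land on the other. At the transition state the reacting atoms close a ring of six atoms: O2, H2, C9, C1, H7, C7.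

What would one expect from the structures alone? The forecaster reasoned that nothing outside the ring helps, so all of the reorganisation would have to happen inside it. It reasoned that methanol should give up the hydrogen on C7 poorly until the hydroxyl hydrogen is already being pulled away. It also thought that C1 should be a reluctant taker of H7, since its hydroxyl group would push electron density into the double bond. The forecaster therefore expected the O2-H2 break to run ahead of the H7-C1 closure. The forecaster pictured negative character building on O2 and positive character on C1, and it reasoned that these would ready C7 and C1 for the second transfer. No intermediate was expected, so the path should have one stage only. The forecaster judged the driving force to be small, and it inferred that the saddle point would lie midway between the two ends. The barrier was expected to be costly for an unassisted transfer of this kind.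

Conventions before any numbers: energies are given in electronic energy at B3LYP-D3(BJ)/def2-SVP in the gas phase, unless something else is named, and a barrier is counted from the complex of the two partners. Also, by bond order is meant the Wiberg bond order in the IAO basis, by charge the IAO charge.

Now walk the path from the reactant end. The place to stop is the top, and the thing to look at there is each hydrogen between its old and its new partner. 39% into the stretch of the path in which the bonds change, the electronic energy at B3LYP-D3(BJ)/def2-SVP in the gas phase stands at 36.3 kcal/mol above the complex of the two partners; H7-C1 is 1.74 Å long (bond order 0.19), H2-C9 is 1.19 Å long (0.70), C7-H7 is 1.20 Å long (0.72), O2-H2 is 1.53 Å long (0.21). Set side by side the two bonds of H2 and then the two bonds of H7 in that line. For this step the calculation gives a barrier in electronic energy above the complex of the two partners at B3LYP-D3(BJ)/def2-SVP in the gas phase that comes to 36.3 kcal/mol. On the same geometry, the second level returns a barrier in electronic energy above the complex of the two partners at ωB97M-V/def2-TZVP//B3LYP-D3(BJ)/def2-SVP in the gas phase that comes to 45.7 kcal/mol. For the height, the blind forecast of 48.0 kcal/mol for the barrier in electronic energy above the complex of the two partners at B3LYP-D3(BJ)/def2-SVP in the gas phase was 11.7 kcal/mol too high.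

Where the saddle point lies: the blind forecast that the transition state would be central holds: judged by how far the bond changes have come, the transition state is central.

Do the two hydrogens travel as a pair? O2-H2 reaches half of its change at 27% of the stretch of the path in which the bonds change, and H7-C1 reaches half of its change at 56% of that stretch. As to sequence, the blind forecast that O2-H2 would change before H7-C1 along the path holds: along the path O2-H2 changes before H7-C1.

Next look beyond the top, toward the product end, and check H7 again, plus what remains between O2 and H2. 74% into the stretch of the path in which the bonds change, the electronic energy at B3LYP-D3(BJ)/def2-SVP in the gas phase stands at 17.4 kcal/mol above the complex of the two partners; H7-C1 is 1.14 Å long (bond order 0.78), H2-C9 is 1.10 Å long (0.91), C7-H7 is 1.70 Å long (0.13), O2-H2 is 1.83 Å long (0.05).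

One question is left, the number of stages. The blind forecast that the path would run in one stage holds: the path has a single stage.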